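The structures as drawn, `CC[C:8]#[N+:4][N-:2]C.C/[N:1]=[CH:9]/CC(F)F>>CC[C:8]1=[N:4][N:2](C)[C@@H:9](CC(F)F)[N:1]1C`, place an ethyl group on C8 and a methyl group on N2, with N4 between them; N1 carries a methyl group, and C9 carries a hydrogen and a difluoroethyl group. N4 bears the formal positive charge and N2 the formal negative one. The step drawn here, read from left to right, is a 1,3-dipolar cycloaddition of a nitrile imine to an imine. Partner A is `CC[C:8]#[N+:4][N-:2]C`, which bears N2, N4 and C8, and partner B is `C/[N:1]=[CH:9]/CC(F)F`, which bears N1 and C9.

Two bonds form, C8-N1 and N2-C9, and a five-membered ring closes through C8, N4, N2, C9 and N1. The drawn triple bond C8-N4 becomes a double bond, and N1-C9 drops to a single bond. Several questions remain open. How far have the new bonds come at the transition state, and is one further along than the other? Which pairing of frontier orbitals lies closer? What does it cost to bend each partner into shape? How high is the barrier, and where does the step end?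

Bond orders are Wiberg bond orders in the IAO basis and charges are IAO charges, at B3LYP-D3(BJ)/def2-SVP. The optimised transition state has lengths of 2.11 Å for C8-N1 and 2.36 Å for N2-C9 at the transition state. The product end of the path has C8-N1 at 1.41 Å at the product end of the path and N2-C9 at 1.46 Å. The transition-state structure carries C8-N1 with a bond order of 0.30 at the transition state and N2-C9 with a bond order of 0.23. For the multiple bonds of the partners, the same structure holds C8-N4 with a bond order of 2.07 and N1-C9 with a bond order of 1.66. On average the two forming bonds stand at 25% of their change in bond order, and C8-N1 and N2-C9 are about equally far along at the transition state. This is an early transition state, and the path runs in one stage.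

Energies come next, and for these, the level is PBE0-D3(BJ)/def2-SVP//B3LYP-D3(BJ)/def2-SVP in the gas phase, the energies are given in electronic energy and a barrier is counted from the complex of the two partners, unless something else is named. Turning to the frontier orbitals, the gap from the HOMO of partner B to the LUMO of partner A at B3LYP-D3(BJ)/def2-SVP, 6.9 eV, is larger than the gap from the HOMO of partner A to the LUMO of partner B at B3LYP-D3(BJ)/def2-SVP, 5.3 eV. As for the cost of reaching the transition-state shapes, the electronic distortion energy of partner A at B3LYP-D3(BJ)/def2-SVP in the gas phase, 13.8 kcal/mol, is larger than that of partner B, 4.6 kcal/mol. Set against that cost stands an electronic interaction energy of -20.3 kcal/mol between the two distorted partners at the transition state at B3LYP-D3(BJ)/def2-SVP in the gas phase.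

The height of the step comes out as a barrier of 8.4 kcal/mol in electronic energy above the complex of the two partners at PBE0-D3(BJ)/def2-SVP//B3LYP-D3(BJ)/def2-SVP in the gas phase. At its far end, the path arrives at the ring with a -62.8 kcal/mol reaction energy in electronic energy between the minima at the two ends of the path at PBE0-D3(BJ)/def2-SVP//B3LYP-D3(BJ)/def2-SVP in the gas phase.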